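Two bonds have to break in `O=[N+]([O-])c1cccc([C@H:4]2[CH:8]=[CH:2][CH2:7][C:9](=O)[O:1]2)c1>>O=[C:9]=[O:1].O=[N+]([O-])c1cccc(/[CH:4]=[CH:8]\[CH:2]=[CH2:7])c1`: C7-C9 and C4-O1. As drawn, from left to right, this step is a retro-hetero-Diels-Alder loss of carbon dioxide from a 3,6-dihydro-2-pyranone to a diene. The reactant is a lactone, a six-membered ring made of O1, C9, C7, C2, C8 and C4. C9 is the carbonyl carbon of the ester group; it bears the exocyclic oxygen and is bonded to the ring oxygen O1 on one side and to the methylene carbon C7 on the other. C7 carries two hydrogens and links C9 to C2. C2 and C8 are the two alkene carbons of the ring, each with one hydrogen. C4 closes the ring between C8 and O1. It is the one stereocentre of the reactant and bears a hydrogen and an aryl ring, with a nitro group meta to the point of attachment. Neither the aryl ring nor the nitro group appears among the bonds that change. Breaking C7-C9 and C4-O1 cuts the lactone ring into two fragments. C9 and O1, with the exocyclic oxygen, end up as carbon dioxide, in which O1-C9 rises to a double bond. The other fragment is a chain of four carbons. In it C7-C2 rises to a double bond, C8-C4 rises to a double bond, and C2-C8 drops to a single bond. C7 is now a methylene end, and C4 is an alkene carbon that bears its hydrogen and the aryl ring. The stereocentre is gone, and the new double bond between C4 and C8 is drawn cis, with the aryl ring and C2 on the same side. Both barriers are electronic energies in the gas phase, counted from the reactant at its lowest located minimum, on geometries from B3LYP-D3(BJ)/def2-SVP. Between B3LYP/def2-SVP and B3LYP-D3(BJ)/def2-SVP this step's barrier moves by -1.3 kcal/mol: from 39.8 kcal/mol to 38.5 kcal/mol. Eight of ten of the 476 steps of its class computed alike show a move between -1.7 kcal/mol and -0.1 kcal/mol, with a median of -1.0 kcal/mol: this step lies inside that span. For a next step of this class computed alike: add the class's median to the barrier at B3LYP/def2-SVP and allow for 0.9 kcal/mol: so near the sum came to the barrier at B3LYP-D3(BJ)/def2-SVP in eight of ten or more of these steps. On this step itself 39.8 kcal/mol with the median added gives 38.8 kcal/mol, 0.3 kcal/mol from the 38.5 kcal/mol at B3LYP-D3(BJ)/def2-SVP: within that allowance.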